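`C/[N:3]=[N+:6](\C)[N-:5]C(=O)C(F)(F)F.COC(=O)[CH:1]=[CH2:9]>>COC(=O)[C@H:1]1[N:5](C(=O)C(F)(F)F)[N:6](C)[N:3](C)[CH2:9]1`

`C/[N:3]=[N+:6](\C)[N-:5]C(=O)C(F)(F)F.C[CH:1]=[CH2:9]>>C[N:3]1[N:6](C)[N:5](C(=O)C(F)(F)F)[C@@H:1](C)[CH2:9]1`

As drawn, from left to right, either reaction is a 1,3-dipolar cycloaddition of an azimine to an alkene.

Both reactions use the same azimine, a chain of three nitrogens. N3 carries a methyl group and is double-bonded to N6, the middle nitrogen, which carries another methyl group and a formal plus charge. N5, at the far end of the chain, carries a trifluoroacetyl group and a formal minus charge. The alkene in both has a bare methylene end, C9, double-bonded to C1, which carries one hydrogen and one substituent. In both reactions two new bonds form: N3-C9 joins the methylene end to the methyl-bearing end nitrogen, and N5-C1 joins the substituted carbon to the acylated nitrogen. N3-N6 drops to a single bond, C9-C1 drops to a single bond, and the drawn product has no formal charges. The one change is the substituent on C1. In the methoxycarbonyl member the alkene is methyl acrylate, with the group attached through its carbonyl carbon; in the methyl member the alkene is propene, with a methyl group in that place. In each case the group sits directly on an atom that takes a new bond. Each product is a saturated five-membered ring of N3, N6, N5, C1 and C9, with three nitrogens in a row, and C1 is a stereocentre bearing the group, right beside N5 and its trifluoroacetyl group.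

The kind of energy and the medium stay the same throughout: electronic energy, in the gas phase; both members' barriers are counted from the separated molecules; both levels use one set of geometries, optimised at B3LYP-D3(BJ)/def2-SVP; no lower barrier is named where the two lie within 1.0 kcal/mol. The members are compared by their exo transition states, and the endo ones are left out.

The methoxycarbonyl member comes to a barrier of 3.5 kcal/mol at B3LYP-D3(BJ)/def2-SVP, the methyl member to one of 4.5 kcal/mol; with 1.0 kcal/mol between the two, the barriers are too close to call.

At ωB97M-V/def2-TZVP the calculation gives 11.0 kcal/mol for the methoxycarbonyl member and 12.6 kcal/mol for the methyl member: the two lie 1.6 kcal/mol apart, and the methoxycarbonyl member has the lower barrier.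

The barriers move by +7.5 kcal/mol for the methoxycarbonyl member and by +8.1 kcal/mol for the methyl member between B3LYP-D3(BJ)/def2-SVP and ωB97M-V/def2-TZVP; with its sign, as the methyl member's barrier less the methoxycarbonyl member's, the gap reads +1.0 kcal/mol and then +1.6 kcal/mol: a move of 0.6 kcal/mol.

Across 192 counted pairs of 165 reactions in this class, a gap moves by 0.8 kcal/mol in the median where a barrier moves by 7.7 kcal/mol (sizes alone), and by 1.4 kcal/mol or less in eight pairs of ten; where the gap is called at B3LYP-D3(BJ)/def2-SVP, in 120 pairs, the order holds at ωB97M-V/def2-TZVP in 94, turns in none and is too close to call in 26; the count takes in this pair too.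

With a further pair of the class in view, the gap at ωB97M-V/def2-TZVP is estimated as the gap at B3LYP-D3(BJ)/def2-SVP, plus or minus 1.4 kcal/mol in eight cases of ten; a single barrier is another matter: its median move, 7.7 kcal/mol, is at least twice the gap's, 0.8 kcal/mol; how true either level is lies outside these numbers.

Worked on this pair: a move of 0.6 kcal/mol, within the allowance of 1.4 kcal/mol; too close to call at B3LYP-D3(BJ)/def2-SVP, the pair's order is called at ωB97M-V/def2-TZVP: the methoxycarbonyl member has the lower barrier.

How often such an estimate holds was counted on some computed cases of the class; for further cases it may hold less often.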